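I begin with the drawing. `Clc1ccc([C:3]([C:6]2=[C:7]([CH3:4])CCC2)=[O:2])cc1>>Clc1ccc(/[C:3](=[C:6]2\CCC[C:7]2=[CH2:4])[OH:2])cc1` I read the reactant side. C3 is the carbonyl carbon, double-bonded to O2. C3 carries a benzene ring with a chlorine opposite the point of attachment, and it also holds C6. The reactant contains a five-membered carbon ring. C6 and C7 are ring atoms, joined by the ring's double bond. The carbonyl group stands directly on that double bond. C7 carries a methyl group, C4, and H4 is one of its hydrogens. Three methylene groups link C7 back to C6.

Now the product side. The former H4 stands on O2, C3 holds a hydroxyl group, and C4 is a methylene end on C7. I compare the two sides. H4-C4 breaks. H4-O2 forms. The remaining change runs through the chain of atoms between them. C4-C7 rises to a double bond. C7-C6 drops to a single bond. C6-C3 rises to a double bond. C3-O2 drops to a single bond. I trace the chain once more: C4, C7, C6, C3, O2. H4 travels from one end of it to the other.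

As drawn, from left to right, this step is a [1,5] sigmatropic shift of hydrogen from a methyl group, cis to the carbonyl group, to the oxygen of an enone or enal, giving a dienol.

I fix my terms here: energies are given in electronic energy at B3LYP-D3(BJ)/def2-SVP in the gas phase and a barrier is counted from the minimum at the reactant end of the path, unless something else is named. For the bonds, the bond orders are of Wiberg's kind, in the IAO basis and the charges are IAO charges. I turn to the path. The path runs in one stage.

Where do H4-C4 and H4-O2 stand on the climb? Once 25% of the stretch of the path in which the bonds change lies behind, the electronic energy at B3LYP-D3(BJ)/def2-SVP in the gas phase has come to 17.9 kcal/mol above the minimum at the reactant end of the path; H4-O2 measures 1.56 Å (bond order 0.14), H4-C4 measures 1.15 Å (0.76).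

Where does the transition state lie? The transition state lies at 44% of the stretch of the path in which the bonds change.

How high is it? The climb comes out as a 27.2 kcal/mol barrier at B3LYP-D3(BJ)/def2-SVP in the gas phase, in electronic energy, above the minimum at the reactant end of the path. Beside it stands a 30.7 kcal/mol barrier at ωB97M-V/def2-TZVP//B3LYP-D3(BJ)/def2-SVP in the gas phase, in electronic energy, above the minimum at the reactant end of the path.

How far have the two bonds to H4 come there? At the transition state the two forming and breaking bonds stand, on average, at 53% of their change in bond order; under 40% counts as early and over 60% as late, so it is central; the per cent of the stretch measures something else, the place on the way.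

I go on along the path. Again I look at H4-O2 and H4-C4. Once 50% of the stretch of the path in which the bonds change lies behind, the electronic energy at B3LYP-D3(BJ)/def2-SVP in the gas phase has come to 25.9 kcal/mol above the minimum at the reactant end of the path; H4-O2 measures 1.15 Å (bond order 0.53), H4-C4 measures 1.48 Å (0.31). The path goes on beyond the point at 50% of that stretch: the energy there is still 14.6 kcal/mol above the minimum at the product end of the path. For the whole step the calculation gives an 11.3 kcal/mol reaction energy at B3LYP-D3(BJ)/def2-SVP in the gas phase, in electronic energy, between the minima at the two ends of the path.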